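A: Two bonds have to break in `O=Cc1cc2[c:3]([C:1](=[O:8])[O-:4])[n:9][o:10][c:6]2cc1F>>O=Cc1cc([C:3]#[N:9])[c:6]([O-:10])cc1F.[C:1](=[O:8])=[O:4]`: C1-C3 and N9-O10.

B: Where do the atoms end up?

A: C1 leaves with O4 and O8 as carbon dioxide. C3 and N9 stay on the benzene ring as the cyano group. O10 stays on C6 and carries the negative charge that O4 carries in the reactant. The reactant has a five-membered ring fused to the benzene ring, and that ring opens. The fluorine and the formyl group keep their places on the benzene ring. As drawn, from left to right, this step is a Kemp decarboxylation, in which a 1,2-benzisoxazole-3-carboxylate loses carbon dioxide as the N-O bond breaks, drawn as one step.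

B: Then what is open? How high does the path climb, and which number do we call the barrier of this one saddle point?

A: We start with the convention. Here the level is ωB97M-V/def2-TZVP//B3LYP-D3(BJ)/ma-def2-SVP (with p functions on hydrogen) in a conductor-like polarizable continuum model of acetonitrile, energies are told in electronic energy and a barrier is measured from the reactant at its lowest located minimum, save where something else is named; the geometries were optimised in that medium too.

B: What does the saddle point cost on that footing?

A: The calculation gives a 23.4 kcal/mol barrier in electronic energy above the reactant at its lowest located minimum at ωB97M-V/def2-TZVP//B3LYP-D3(BJ)/ma-def2-SVP (with p functions on hydrogen) in a conductor-like polarizable continuum model of acetonitrile.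

B: What comes in with the vibrations?

A: Zero-point energy is the vibrational energy that a molecule retains in its lowest vibrational state. Once it is counted, the step has a 20.8 kcal/mol barrier in electronic energy with zero-point energy above the reactant at its lowest located minimum at ωB97M-V/def2-TZVP//B3LYP-D3(BJ)/ma-def2-SVP (with p functions on hydrogen) in a conductor-like polarizable continuum model of acetonitrile.

B: And enthalpy?

A: For enthalpy, the step carries a 21.2 kcal/mol barrier in enthalpy above the reactant at its lowest located minimum at ωB97M-V/def2-TZVP//B3LYP-D3(BJ)/ma-def2-SVP (with p functions on hydrogen) in a conductor-like polarizable continuum model of acetonitrile.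

B: Free energy comes next. Where does it put the saddle point?

A: The harmonic treatment places it at a 20.6 kcal/mol barrier in free energy (harmonic, 1 atm) above the reactant at its lowest located minimum at ωB97M-V/def2-TZVP//B3LYP-D3(BJ)/ma-def2-SVP (with p functions on hydrogen) in a conductor-like polarizable continuum model of acetonitrile.

B: Does the treatment of the low modes move that number?

A: Treated in that other way, the step shows a 20.6 kcal/mol barrier in free energy (low modes after Grimme, 1 atm) above the reactant at its lowest located minimum at ωB97M-V/def2-TZVP//B3LYP-D3(BJ)/ma-def2-SVP (with p functions on hydrogen) in a conductor-like polarizable continuum model of acetonitrile.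

B: What about the standard state?

A: With the other standard state, the harmonic route gives a 20.6 kcal/mol barrier in free energy (harmonic, 1 M) above the reactant at its lowest located minimum at ωB97M-V/def2-TZVP//B3LYP-D3(BJ)/ma-def2-SVP (with p functions on hydrogen) in a conductor-like polarizable continuum model of acetonitrile. The route with treated low modes gives a 20.6 kcal/mol barrier in free energy (low modes after Grimme, 1 M) above the reactant at its lowest located minimum at ωB97M-V/def2-TZVP//B3LYP-D3(BJ)/ma-def2-SVP (with p functions on hydrogen) in a conductor-like polarizable continuum model of acetonitrile.

B: What do other levels give on the same structures?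

A: We can set them side by side: on the geometries optimised at B3LYP-D3(BJ)/ma-def2-SVP (with p functions on hydrogen), the saddle point's and those of the minima on both sides, the barrier in electronic energy above the reactant at its lowest located minimum in a conductor-like polarizable continuum model of acetonitrile comes to 15.4 kcal/mol at B3LYP-D3(BJ)/ma-def2-SVP (with p functions on hydrogen), 12.6 kcal/mol at B3LYP-D3(BJ)/def2-TZVP, 21.9 kcal/mol at ωB97X-D/def2-TZVP and 23.4 kcal/mol at ωB97M-V/def2-TZVP.

B: Where does the step lead, once both bonds are gone?

A: The path shows a -32.4 kcal/mol reaction energy in electronic energy between the minima at the two ends of the path at B3LYP-D3(BJ)/ma-def2-SVP (with p functions on hydrogen) in a conductor-like polarizable continuum model of acetonitrile. The step has a -33.0 kcal/mol reaction energy in electronic energy between the minima at the two ends of the path at ωB97M-V/def2-TZVP//B3LYP-D3(BJ)/ma-def2-SVP (with p functions on hydrogen) in a conductor-like polarizable continuum model of acetonitrile.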